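`CC(C)O[C@H:7]1[CH:4]=[CH:8][O:5]1`

The bonds at stake are O5-C7, O5-C8, C4-C7 and C8-C4, all of them in `CC(C)O[C@H:7]1[CH:4]=[CH:8][O:5]1>>CC(C)O/[CH:7]=[CH:4]/[CH:8]=[O:5]`. The four-membered ring of the reactant holds O5, C7, C4 and C8, and C7 carries the isopropoxy group and one hydrogen. O5-C7 breaks, and with that the ring is gone. O5-C8 rises to a double bond, C4-C7 rises to a double bond, and C8-C4 drops to a single bond. No new bond forms between atoms that were apart: the chain of atoms C7, C4, C8, O5 stays joined from end to end. As drawn, from left to right, this step is a four-electron ring opening of a 2H-oxete.

On which structures do the energies stand? The saddle point and the minima on both sides were optimised at B3LYP-D3(BJ)/def2-SVP, and every other level below is a single point on those geometries. The level is B3LYP-D3(BJ)/def2-SVP in the gas phase and the energies are given in electronic energy, unless something else is named; a barrier is counted from the reactant at its lowest located minimum.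

How high is the barrier on the way out of the four-membered ring, and what separates the two sides? The calculation finds a barrier of 9.4 kcal/mol in electronic energy above the reactant at its lowest located minimum at B3LYP-D3(BJ)/def2-SVP in the gas phase. The open chain comes with a reaction energy of -31.5 kcal/mol in electronic energy between the separate, relaxed molecules of the two sides at B3LYP-D3(BJ)/def2-SVP in the gas phase.

Three further levels stand on the same structures. Two of them share a basis set, and the third has a basis set of its own. What does each give for the barrier and for the reaction energy, and by how much does its barrier differ from the one just named?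

Take B3LYP/6-31G(d) to begin with. The step has a barrier of 9.0 kcal/mol in electronic energy above the reactant at its lowest located minimum at B3LYP/6-31G(d)//B3LYP-D3(BJ)/def2-SVP in the gas phase. The two sides come out at a reaction energy of -31.5 kcal/mol in electronic energy between the separate, relaxed molecules of the two sides at B3LYP/6-31G(d)//B3LYP-D3(BJ)/def2-SVP in the gas phase. Set against B3LYP-D3(BJ)/def2-SVP, B3LYP/6-31G(d)//B3LYP-D3(BJ)/def2-SVP moves the barrier, counted from the reactant at its lowest located minimum, by 0.4 kcal/mol, which counts as about the same, both in electronic energy in the gas phase.

Next comes B3LYP-D3(BJ)/6-31G(d), on the same basis set. What stands there for the step? The climb comes to a barrier of 9.0 kcal/mol in electronic energy above the reactant at its lowest located minimum at B3LYP-D3(BJ)/6-31G(d)//B3LYP-D3(BJ)/def2-SVP in the gas phase. For the two sides there is a reaction energy of -31.5 kcal/mol in electronic energy between the separate, relaxed molecules of the two sides at B3LYP-D3(BJ)/6-31G(d)//B3LYP-D3(BJ)/def2-SVP in the gas phase. Set against B3LYP-D3(BJ)/def2-SVP, B3LYP-D3(BJ)/6-31G(d)//B3LYP-D3(BJ)/def2-SVP moves the barrier, counted from the reactant at its lowest located minimum, by 0.4 kcal/mol, which counts as about the same, both in electronic energy in the gas phase.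

What does the last of the three give for the same saddle point and the same two minima? The step now has a barrier of 10.6 kcal/mol in electronic energy above the reactant at its lowest located minimum at PBE0-D3(BJ)/def2-TZVP//B3LYP-D3(BJ)/def2-SVP in the gas phase. The open chain and the ring stand at a reaction energy of -28.2 kcal/mol in electronic energy between the separate, relaxed molecules of the two sides at PBE0-D3(BJ)/def2-TZVP//B3LYP-D3(BJ)/def2-SVP in the gas phase. Set against B3LYP-D3(BJ)/def2-SVP, PBE0-D3(BJ)/def2-TZVP//B3LYP-D3(BJ)/def2-SVP raises the barrier, counted from the reactant at its lowest located minimum, by 1.2 kcal/mol, both in electronic energy in the gas phase.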